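As drawn, the case pairs `C=CC=O` with `C=CC`. In `O=C[CH:7]=[CH2:5]` the carbon C7 carries the formyl group and is doubly bonded to the terminal methylene carbon C5. In `C=[CH:6][CH3:8]` the carbon C6 is the inner carbon of the double bond, bears H6 and is joined to the methyl carbon C8, one of whose hydrogens is H8. The products are `C=[C:6]=[CH2:8]` and `[CH3:5][CH2:7]C=O`. Two hydrogen atoms therefore change owner. C6-H6 breaks and H6-C7 forms; C8-H8 breaks and H8-C5 forms. In the drawn structures C8-C6 rises to a double bond, while C7-C5 drops to a single bond. The reacting atoms form a ring of six atoms at the transition state.

From the structures alone, a forecaster expected both hydrogens to move in a single cyclic event through one transition state, with no hidden intermediate. The forecaster reasoned that removing two hydrogens from the three-carbon alkene should cost more than saturating the enal returns. It reasoned that the vinylic bond to hydrogen is strong and that the cumulated product should lie high in energy. The transition state was accordingly expected to be late. The forecaster argued that the methyl bond to hydrogen has weaker, allylic character, and that the formyl group would polarise the double bond that receives the hydrogens. It expected C8-H8 to stretch ahead of the tightening of H8-C5 for these reasons. The forecaster thought that a strong bond to break, an unfavourable reaction energy and a demanding cyclic array should together make the barrier high.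

Two conventions are needed to follow the path. For the energies, what follows is electronic energy at B3LYP-D3(BJ)/def2-SVP in the gas phase wherever nothing else is named, with each barrier counted from the complex of the two partners. For the bonds, the bond orders are of Wiberg's kind, in the IAO basis.

At the reactant end the matter of interest is where the two hydrogens stand relative to the carbons that give them up and those that receive them: at 1% of the stretch of the path in which the bonds change the electronic energy at B3LYP-D3(BJ)/def2-SVP in the gas phase is 19.7 kcal/mol above the complex of the two partners, with H6-C7 at 1.82 Å (bond order 0.05), H8-C5 at 1.95 Å (0.05), C6-H6 at 1.08 Å (0.88), C8-H8 at 1.11 Å (0.91).

What to look at next is the top of the profile, and how each hydrogen is shared between its two carbons there. In the computed path, at 50% of that stretch the energy is 51.9 kcal/mol, with H6-C7 at 1.45 Å (bond order 0.39), H8-C5 at 1.24 Å (0.64), C6-H6 at 1.29 Å (0.52), C8-H8 at 1.56 Å (0.31). The transition state comes at 50% of the stretch of the path in which the bonds change.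

Regarding the location of that saddle point, the blind forecast that the transition state would be late does not hold: judged by how far the bond changes have come, the transition state is central. The forecast that the path would run in one stage holds: the path runs in one stage.

How do the four bonds to hydrogen compare at the top? For the pair that involves H8, at the transition state, C8-H8 and H8-C5 are about equally far along, and for the pair that involves H6, at the transition state, C6-H6 and H6-C7 are about equally far along. Between the two forming bonds, H8-C5 is further along than H6-C7 at the transition state. As to the sequence within the H8 transfer, the blind forecast that C8-H8 would change before H8-C5 along the path stays open: the calculation does not settle it.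

There remains the height of the climb. The path's own level gives a 51.9 kcal/mol barrier in electronic energy above the complex of the two partners at B3LYP-D3(BJ)/def2-SVP in the gas phase. A single-point evaluation on the same geometries yields a 60.5 kcal/mol barrier in electronic energy above the complex of the two partners at ωB97M-V/def2-TZVP//B3LYP-D3(BJ)/def2-SVP in the gas phase. Against the first of these values, the blind forecast of 48.0 kcal/mol for the barrier in electronic energy above the complex of the two partners at B3LYP-D3(BJ)/def2-SVP in the gas phase lies 3.9 kcal/mol under the calculated value.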